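Start with what sits on the atoms that have to react. One molecule is `C[C:2]#[N+:5][N-:4]c1ccccc1`: C2 carries a methyl group and is joined to N5, N5 is joined to N4, and N4 carries a phenyl ring. As drawn, N5 holds the plus charge and N4 the minus charge. The other molecule is `CS[C:3]#[CH:1]`, a triple bond at the end of a chain: C3 carries a methylthio group through its sulfur, and C1 carries a hydrogen. C2 and N4 are the two ends that must each find a carbon of the triple bond, and the triple bond can be offered to them in two ways. A five-membered ring closes either way, so the fork only concerns where the methylthio group ends up. The methyl and phenyl groups stay on their atoms throughout.

One way is `C[C:2]#[N+:5][N-:4]c1ccccc1.CS[C:3]#[CH:1]>>CS[c:3]1[n:4](-c2ccccc2)[n:5][c:2](C)[cH:1]1`, the substituted carbon at nitrogen path. Here the new bonds are C2-C1 and N4-C3. In the product `CSc1cc(C)nn1-c1ccccc1` the methylthio group stands on the ring carbon next to the nitrogen with the phenyl ring. The other way is `C[C:2]#[N+:5][N-:4]c1ccccc1.CS[C:3]#[CH:1]>>CS[c:3]1[c:2](C)[n:5][n:4](-c2ccccc2)[cH:1]1`, the substituted carbon at carbon path. Here the new bonds are C2-C3 and N4-C1. In the product `CSc1cn(-c2ccccc2)nc1C` the methylthio group stands on the ring carbon next to the one with the methyl group.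

Which pairing should a chemist pick from the drawing alone? The forecaster reasoned that the lone pairs on sulfur would polarize the triple bond and make C1 the electron-rich carbon. It reasoned that C2 would have the largest frontier coefficient of its molecule, with C2 then pairing with C1 and N4 with C3. The forecaster judged that the phenyl ring next to the methylthio group would only trim that preference. The forecaster expected that the substituted carbon at nitrogen path would have the lower barrier.

Unless something else is named, barriers are counted from the separated molecules and given in electronic energy, in the gas phase, at ωB97M-V/def2-TZVP//B3LYP-D3(BJ)/def2-SVP. The blind forecast that the substituted carbon at nitrogen path would have the lower barrier does not hold: the barrier in electronic energy above the separated molecules at ωB97M-V/def2-TZVP//B3LYP-D3(BJ)/def2-SVP in the gas phase on the substituted carbon at carbon path, 4.9 kcal/mol, and that on the substituted carbon at nitrogen path, 5.3 kcal/mol, are about the same.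

Now for the structures at the two saddle points. For the bonds and atoms there, by bond order is meant the Wiberg bond order in the IAO basis, by charge the IAO charge, at B3LYP-D3(BJ)/def2-SVP. Take the two new ring bonds in turn. C2-C1 stands at 17% of its change in bond order at the transition state of the substituted carbon at nitrogen path, and N4-C3 stands at 10% of its change in bond order. The other pairing has its own two ring bonds to look at. N4-C1 stands at 16% of its change in bond order at the transition state of the substituted carbon at carbon path, and C2-C3 stands at 16% of its change in bond order. At the transition state of the substituted carbon at carbon path, N4-C1 and C2-C3 are about equally far along. For the position of the saddle point along the way from the starting molecules to the ring, the transition state is early in both paths.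

A synthetic chemist wants the gap between the two barriers next. The barrier in electronic energy above the separated molecules at ωB97M-V/def2-TZVP//B3LYP-D3(BJ)/def2-SVP in the gas phase of the substituted carbon at nitrogen path and that of the substituted carbon at carbon path lie 0.4 kcal/mol apart, which counts as about the same. On the question of which ring these barriers point to, the substituted carbon at carbon path and the substituted carbon at nitrogen path lie too close to name a winner.

The charges on the two carbons of the triple bond can be set side by side as well. Each pair below names the carbon meeting C2 and then the carbon meeting N4. One pairing has a charge of -0.27 e on C1 at the transition state of the substituted carbon at nitrogen path and a charge of -0.20 e on C3. The other has a charge of -0.24 e on C3 at the transition state of the substituted carbon at carbon path and a charge of -0.22 e on C1. For the two ends of the phenyl-bearing molecule, the two paths are about the same in the charge on C2 and the charge on N4, all at the transition state.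

The two products come next: the reaction energy in electronic energy between the separate, relaxed molecules of the two sides at ωB97M-V/def2-TZVP//B3LYP-D3(BJ)/def2-SVP in the gas phase on the substituted carbon at carbon path, -109.6 kcal/mol, is lower than that on the substituted carbon at nitrogen path, -107.9 kcal/mol. One last pair of barriers completes the comparison: the barrier in electronic energy above the separated molecules at B3LYP-D3(BJ)/def2-SVP in the gas phase on the substituted carbon at carbon path, 1.8 kcal/mol, and that on the substituted carbon at nitrogen path, 1.3 kcal/mol, are about the same.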